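The question is which bonds change in the step `CC(=O)[C:4]#[N+:7][S-:1].CC(C)(C)[C:5]#[CH:9]>>CC(=O)[c:4]1[n:7][s:1][c:5](C(C)(C)C)[cH:9]1`, and how high its barrier stands in each of two kinds of calculation. The step drawn here, read from left to right, is a 1,3-dipolar cycloaddition of a nitrile sulfide to an alkyne.

The bonds to be made are C4-C9 and S1-C5. The bonds that give up order are C4-N7 and C9-C5, and both links between those atoms remain: each is drawn as a triple bond on the left and as a bond of the new ring on the right.

The nitrile sulfide is a chain of three atoms, C4, N7 and S1. C4 is the carbon end of that chain. It bears the acetyl group, whose carbonyl carbon is joined directly to it, and its triple bond runs to N7. N7 carries a formal positive charge. S1, at the other end of the chain, carries a formal negative charge and is bonded to N7 alone.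

The other partner is a terminal alkyne with a triple bond between C9 and C5. C9 is the open end of the alkyne and bears one hydrogen. C5 bears the tert-butyl group, a carbon with three methyl groups on it.

As drawn, the carbon end of the chain joins the hydrogen-bearing alkyne carbon, and the sulfur end joins the alkyne carbon that holds the tert-butyl group. The formal charges are gone on the right. The product is an isothiazole, a five-membered ring of S1, N7, C4, C9 and C5, in which C4 keeps the acetyl group, C9 keeps its hydrogen and C5 keeps the tert-butyl group.

Electronic energies in the gas phase, barriers from the complex of the two partners; both levels on geometries from B3LYP-D3(BJ)/def2-SVP. Counted from the separated molecules this step's barrier at B3LYP-D3(BJ)/def2-SVP is negative, -0.9 kcal/mol: the two first bind to a complex 7.6 kcal/mol below them, and the saddle point still lies below where they started; so the barriers here count from that complex. One caution: in a basis of this size each partner borrows the other's basis functions once the two are close, which lowers the complex and the transition state by a few kcal/mol against the separated molecules (basis-set superposition). The barrier of this step: 6.7 kcal/mol at B3LYP-D3(BJ)/def2-SVP; 11.0 kcal/mol at ωB97M-V/def2-TZVP; the move, +4.3 kcal/mol. For that change the class's median is +2.1 kcal/mol over 363 steps computed alike; eight of ten lie between +0.8 kcal/mol and +3.1 kcal/mol; this step lies over the upper end of that span. The barrier at B3LYP-D3(BJ)/def2-SVP with the class's median added came within 1.3 kcal/mol of the barrier at ωB97M-V/def2-TZVP in eight of ten or more of these steps: allow for as much on a next step of the class. For this step the sum did not come within the allowance: 8.8 kcal/mol, 2.2 kcal/mol from its barrier at ωB97M-V/def2-TZVP; taken as it is, the barrier at B3LYP-D3(BJ)/def2-SVP misses that at ωB97M-V/def2-TZVP by 4.3 kcal/mol; this step is one of the 363 steps counted.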